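`C[S@:2](=[O:9])[S:3][CH2:1]c1ccc(F)cc1`

You want three bonds in view as you read this reaction, H1-O9, H1-C1 and S3-S2: `C[S@:2](=[O:9])[S:3][CH2:1]c1ccc(F)cc1>>C[S:2][OH:9].Fc1ccc([CH:1]=[S:3])cc1`.

The step drawn here, read from left to right, is a syn elimination of a thiosulfinate over five centres, giving a thiocarbonyl compound and a sulfenic acid.

What do you start from? One molecule, the thiosulfinate `C[S@:2](=[O:9])[S:3][CH2:1]c1ccc(F)cc1`. In it S3 links the sulfur S2 to the benzylic carbon C1, O9 is double-bonded to S2, and H1 sits on C1.

What do you end with? Two molecules. One is the sulfenic acid `C[S:2][OH:9]`, with O9 on S2 and the former H1 on O9. The other is the thiocarbonyl compound `Fc1ccc([CH:1]=[S:3])cc1`, which holds C1 and S3 in its double bond.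

Which bonds are new on the product side, and which are gone? H1-O9 forms, while H1-C1 and S3-S2 break. S2-O9 drops to a single bond, and C1-S3 rises to a double bond. At the transition state the reacting atoms H1, C1, S3, S2 and O9 form a ring of five atoms.

What else sits at the reacting atoms? S2 bears a methyl group and is a stereocentre as drawn in the thiosulfinate; in the sulfenic acid it is no longer one. C1 bears a second hydrogen and a phenyl group with fluorine in the para position.

Both reaction energies are taken between the separate, relaxed molecules of the two sides, the reactant side's energy being taken off the product side's; the level is B3LYP-D3(BJ)/def2-SVP in the gas phase, for geometries and harmonic frequencies too; the class is one in which one molecule becomes two. For this step the calculation gives a reaction energy of 12.2 kcal/mol in electronic energy and of 10.2 kcal/mol with zero-point energy: its correction is -2.0 kcal/mol. The correction is a change in zero-point energy, the energy that every vibration keeps even at absolute zero: where one molecule splits, some of its vibrations turn into translation and rotation of the two parts, which takes from the product side's zero-point energy. Across all classes, over 8,144 computed steps in which one molecule becomes two (none larger than 24 non-hydrogen atoms), the corrections have their median at -3.8 kcal/mol; -5.0 kcal/mol to -2.4 kcal/mol holds four in five; so a step of no known class is estimated by its electronic reaction energy less 3.8 kcal/mol, with 1.4 kcal/mol as the margin. In this one class 83 steps are counted: median correction -2.5 kcal/mol, four fifths of them between -2.8 kcal/mol and -2.0 kcal/mol; this step lies at the upper end of that range. With the class known, take 2.5 kcal/mol off a further step's electronic reaction energy to get the one with zero-point energy, with a margin of 0.5 kcal/mol, as far as that range reaches from the median; both margins are on the correction between the two kinds of energy, neither on the level's own error. This step by the coarser rule: 8.4 kcal/mol, against 10.2 kcal/mol from the calculation, a gap of 1.8 kcal/mol, outside that rule's margin of 1.4 kcal/mol. By the class's median, 12.2 kcal/mol less 2.5 kcal/mol, the estimate for this step is 9.7 kcal/mol: a gap of 0.5 kcal/mol to the computed 10.2 kcal/mol, inside the class's margin of 0.5 kcal/mol; on this step the class's rule is the closer of the two.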